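`C1C[C:5](=[O+:9][O-:1])C1.CC(=O)C1([SH:2])CC1`

The bonds to account for are C5-S2, O1-H2 and S2-H2, and all three can be read from the drawing: `C1C[C:5](=[O+:9][O-:1])C1.CC(=O)C1([SH:2])CC1>>CC(=O)C1([S:2][C:5]2([O:9][OH:1])CCC2)CC1`. As drawn, from left to right, this step is an addition of the S-H bond of a single thiol molecule across a carbonyl oxide, computed in the gas phase. On the left stand two separate molecules. One is the carbonyl oxide `[O-:1][O+:9]=[C:5]1CCC1`, built on a four-membered carbon ring. C5 is a member of that ring and carries a double bond to O9. O9 bears a formal positive charge, and O1, at the open end of the chain, bears a formal negative charge. The other molecule is the thiol `CC(=O)C1([SH:2])CC1`. Its S2 sits on a carbon of a three-membered ring, and that same ring carbon also bears an acetyl group. On the right stands a single molecule, `CC(=O)C1([S:2][C:5]2([O:9][OH:1])CCC2)CC1`. C5-S2 is a new bond, and the sulfur is now a sulfide link between the two rings. S2-H2 is lost. O1-H2 is a new bond, with H2 now on the terminal oxygen, which makes the chain a hydroperoxide group. C5-O9 drops to a single bond. Neither O9 nor O1 carries a formal charge in the product.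

Energies, geometries and harmonic frequencies alike come from B3LYP-D3(BJ)/def2-SVP, gas phase; in this class two molecules become one; a reaction energy here is the product side's energy less the reactant side's, taken between the separate, relaxed molecules of the two sides; for the free energies every species is an ideal gas at 1 atm and 298.15 K; the entropy term is minus the temperature times the change of entropy, product side less reactant side, a plus sign for entropy lost. In electronic energy the reaction energy is -50.7 kcal/mol, in free energy -31.6 kcal/mol: this step's correction comes to +19.1 kcal/mol. The entropy term, taken alone, is +14.9 kcal/mol: joining two molecules into one turns translation and rotation into vibration; zero-point energy and thermal enthalpy make up the other +4.2 kcal/mol of the correction. For the 30,148 computed steps of whatever class in which two molecules become one, the largest with 28 non-hydrogen atoms, the median correction is +18.1 kcal/mol, four in five from +16.0 kcal/mol to +19.8 kcal/mol; for a similar step of a class not counted here the rule by the count of molecules says: add 18.1 kcal/mol to its electronic reaction energy; margin 2.1 kcal/mol. That margin comes from the classes counted, most of them cycloadditions, and does not hold for every class: many steps that join two molecules add only about 15 kcal/mol. Among 92 counted steps of this class the median correction is +17.8 kcal/mol; +17.0 kcal/mol to +19.1 kcal/mol holds four in five; this step lies at the upper end of that range. With the class known, add 17.8 kcal/mol to a further step's electronic reaction energy to get the one in free energy, with a margin of 1.3 kcal/mol (how far that range reaches from its median: at least four in five of the counted steps stay within that margin); a margin here is on the correction alone, not on the reaction energy's own accuracy. This step by the count of molecules: -32.6 kcal/mol, against -31.6 kcal/mol from the calculation, a gap of 1.0 kcal/mol, inside the count's margin of 2.1 kcal/mol. The class's rule yields -50.7 kcal/mol plus 17.8 kcal/mol, that is -32.9 kcal/mol, and leaves 1.3 kcal/mol to the computed -31.6 kcal/mol: inside the class's margin of 1.3 kcal/mol; on this step the rule by the count of molecules is the closer of the two.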